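Which bonds have to be made and which are lost in `[CH:9]#[N+:7][CH2-:3].CC(C)OC[C:8]#[CH:2]>>CC(C)OC[C:8]1=[CH:2][CH:9]=[N:7][CH2:3]1`, and what margin do I keep on a further step of its class?

As drawn, from left to right, this step is a 1,3-dipolar cycloaddition of a nitrile ylide to an alkyne.

C9-C2 and C3-C8 are the two bonds that have to be made, and both are new on the product side. The drawing has no bond that breaks outright. On the left stands the nitrile ylide: C9 carries one hydrogen and is triply bonded to N7, which bears a formal positive charge, and N7 is singly bonded to C3, a methylene end with a formal negative charge. Its partner is the alkyne, whose triple bond joins C2, which carries one hydrogen, to C8. C8 bears a methylene group, and that group is bonded to an ether oxygen carrying an isopropyl group. On the right stands one neutral molecule with a five-membered ring made of C8, C2, C9, N7 and C3. In that ring C2-C8 is a double bond, and C9 is doubly bonded to N7. The formal charges of the ylide are gone. The ring's one substituent is the ether chain on C8.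

Electronic energies in the gas phase are used throughout; both levels are run on one set of geometries, from B3LYP-D3(BJ)/def2-SVP; reaction energies are differences between the separate, relaxed molecules of the two sides. The reaction energy of this step is -94.5 kcal/mol at B3LYP-D3(BJ)/def2-SVP, -96.8 kcal/mol at ωB97M-V/def2-TZVP: a shift of -2.3 kcal/mol. Over 296 counted steps of this class, the shift has its median at -2.9 kcal/mol; -4.5 kcal/mol to -2.2 kcal/mol holds eight of ten; this step, one of those counted, lies inside that span. For a further step in this class, the reaction energy at ωB97M-V/def2-TZVP is estimated as the one at B3LYP-D3(BJ)/def2-SVP less 2.9 kcal/mol, with a margin of 1.6 kcal/mol (how far the span above reaches from its median); the margin tells how well the one level can stand in for the other in this class, not how accurate either is. Applied to this step, the rule turns -94.5 kcal/mol into -97.4 kcal/mol (less 2.9 kcal/mol), against -96.8 kcal/mol at ωB97M-V/def2-TZVP, a gap of 0.6 kcal/mol, inside the margin.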